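Which bonds have to be made and broken in `C[N:1](C[CH:7]=[O:9])[CH3:4]>>C[N:1]1C[C@H:7]1[O:9][CH3:4]`, and what should I allow for on its barrier when two kinds of calculation are set side by side?

Start with N1-C7 and C4-O9, the two bonds that have to form, and with N1-C4, the one bond that has to break. C7-O9 is the fourth bond to watch: it drops to a single bond.

Its class: steps of two public data sets, computed anew, in which bonds between the same elements form, break and change their order in the same pattern.

Now let us read the reactant slowly, atom by atom. It is dimethylaminoacetaldehyde, a tertiary amine and an aldehyde in one small molecule. Its nitrogen, N1, has three carbon neighbours: the methyl carbon C4, a second methyl carbon that no bond change touches, and a methylene carbon. That methylene carbon links N1 to C7, the aldehyde carbon. C7 carries one hydrogen and the double bond to O9. O9 has no neighbour apart from C7. C4 carries three hydrogens, and all three stay on it through the step. No atom in either drawn structure carries a formal charge.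

So the methyl group of C4 leaves nitrogen and ends on oxygen, while nitrogen gains a bond to the former aldehyde carbon. The product is an aziridine: a three-membered ring of N1, the methylene carbon and C7, closed by the new N1-C7 bond. C7 now bears a methoxy group, made of O9 and C4, beside its one hydrogen, and it is drawn as a stereocentre. N1 keeps the other methyl group.

Both barriers are electronic energies in the gas phase, counted from the minimum at the reactant end of the path, on geometries from B3LYP-D3(BJ)/def2-SVP.

-0.6 kcal/mol: by so much this step's barrier moves from M06-2X/def2-TZVP, 92.0 kcal/mol, to ωB97M-V/def2-TZVP, 91.4 kcal/mol.

The class's own record, 96 steps computed alike: a median move of -0.6 kcal/mol, eight of ten from -2.4 kcal/mol to +0.5 kcal/mol: this step lies inside that span.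

What to allow for on a next step of this class computed alike: 1.8 kcal/mol around the barrier at M06-2X/def2-TZVP with the class's median added, as in eight of ten or more of these steps.

On this step itself 92.0 kcal/mol with the median added gives 91.4 kcal/mol, 0.0 kcal/mol from the 91.4 kcal/mol at ωB97M-V/def2-TZVP: within that allowance; without the median added the miss is 0.6 kcal/mol; this step is itself among the 96 steps counted.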